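Let us start with what is on the board, one molecule: `CC(=O)OC[CH2:10][C:2](C)([CH3:5])[S@@:6](C)=[O:8]`. Carbon C2 carries four groups and no hydrogen: two methyl groups, the sulfur S6 and a chain. S6 in turn holds a methyl group and the oxygen O8. Going down the chain from C2 we meet the methylene carbon C10, then a second methylene carbon, then the ester oxygen of the acetate group. The carbons bonded to C2 that bear hydrogen are therefore of two kinds: C10 and the methyl carbons, one of which we call C5.

That gives us a fork, and we write out both branches. The methylene hydrogen path is `CC(=O)OC[CH2:10][C:2](C)(C)[S@@:6](C)=[O:8]>>CC(=O)OC[CH:10]=[C:2](C)C.C[S:6][OH:8]`. The methyl hydrogen path is `CC(=O)OCC[C:2](C)([CH3:5])[S@@:6](C)=[O:8]>>CC(=O)OCC[C:2](C)=[CH2:5].C[S:6][OH:8]`. On the first branch H10-O8 forms, H10-C10 breaks, C2-S6 breaks, S6-O8 drops to a single bond and C10-C2 gains double-bond character. On the second branch H5-O8 forms, H5-C5 breaks, C2-S6 breaks, S6-O8 drops to a single bond and C5-C2 gains double-bond character. Both branches use the same oxygen and break the same bond to sulfur; they part in which carbon gives up its hydrogen. The sulfur fragment is `CSO` on both branches. The alkenes differ: the methylene hydrogen path gives `CC(=O)OCC=C(C)C`, with three carbon substituents on its double bond, and the methyl hydrogen path gives `C=C(C)CCOC(C)=O`, with two.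

The forecaster reasoned that the double bond would already be developing at the transition state. The forecaster argued that the methylene hydrogen path would benefit from the extra alkyl substitution on its alkene. It also reasoned that the ester oxygen would withdraw electron density inductively and make H10 somewhat more acidic. Against this it expected the chain on C10 to eclipse the groups on C2 and S6, while a methyl carbon should offer its hydrogen with ease. It judged that the electronic gain would outweigh that cost. The forecaster expected that the methylene hydrogen path would have the lower barrier.

The level is ωB97M-V/def2-TZVP//B3LYP-D3(BJ)/def2-SVP in the gas phase, the energies are given in electronic energy and a barrier is counted from the reactant at its lowest located minimum, unless something else is named. On the two barriers, the blind forecast that the methylene hydrogen path would have the lower barrier does not hold: the barrier in electronic energy above the reactant at its lowest located minimum at ωB97M-V/def2-TZVP//B3LYP-D3(BJ)/def2-SVP in the gas phase on the methylene hydrogen path, 34.0 kcal/mol, and that on the methyl hydrogen path, 34.7 kcal/mol, are about the same.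

Now we walk each branch to its saddle point. One convention goes on the board here: bond orders are Wiberg bond orders in the IAO basis, at B3LYP-D3(BJ)/def2-SVP. We take the methylene hydrogen path, whose optimised saddle point has H10-O8 at 1.28 Å and H10-C10 at 1.33 Å and C2-S6 at 2.48 Å at the transition state of the methylene hydrogen path. Looking at the two bonds to H10, H10-C10 and H10-O8 are about equally far along at the transition state of the methylene hydrogen path. Setting C2-S6 beside H10-C10, we find that at the transition state of the methylene hydrogen path, C2-S6 and H10-C10 are about equally far along.

We turn to the other branch. The saddle point of the methyl hydrogen path has H5-O8 at 1.30 Å and H5-C5 at 1.31 Å and C2-S6 at 2.51 Å at the transition state of the methyl hydrogen path. Around H5, at the transition state of the methyl hydrogen path, H5-C5 and H5-O8 are about equally far along.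

With both saddle points drawn, we put the two barriers side by side once again. The barrier in electronic energy above the reactant at its lowest located minimum at ωB97M-V/def2-TZVP//B3LYP-D3(BJ)/def2-SVP in the gas phase of the methyl hydrogen path and that of the methylene hydrogen path lie 0.7 kcal/mol apart, which counts as about the same. In the calculation, then, the methylene hydrogen path and the methyl hydrogen path lie too close to name a winner.

Where do the two saddle points sit along their paths? The transition state is central in both paths. And how do the bond changes compare as a whole? The two paths are about the same in the mean share of their change in bond order that the three forming and breaking bonds have made and the synchronicity, all at the transition state.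

We still have the two ends of the fork to compare, each alkene with its sulfur fragment set against the starting sulfoxide. The reaction energy in electronic energy between the separate, relaxed molecules of the two sides at ωB97M-V/def2-TZVP//B3LYP-D3(BJ)/def2-SVP in the gas phase on the methylene hydrogen path, 18.1 kcal/mol, and that on the methyl hydrogen path, 18.2 kcal/mol, are about the same. One last line goes on the board, for the two barriers once more. The barrier in electronic energy above the reactant at its lowest located minimum at B3LYP-D3(BJ)/def2-SVP in the gas phase on the methylene hydrogen path, 21.9 kcal/mol, and that on the methyl hydrogen path, 22.3 kcal/mol, are about the same.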